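Which bonds have to be made and broken in `C=[C:7](/[C:9](N)=[CH:2]\[OH:8])[CH2:6]O>>O[CH3:6].C=[C:7]=[C:9](N)[CH:2]=[O:8]`? C6-H8 is the new bond. O8-H8 breaks. C6-C7 breaks too. I read the left side atom by atom. C7 carries a methylene end, C6 with its hydroxyl group, and C9. C9 carries the amino group and stands double-bonded to C2. C2 carries O8, and O8 carries H8. So H8 has to travel from O8 to C6, and C6 leaves with H8 and its oxygen as `[CH3:6]O`. What stays behind is `C=[C:7]=[C:9](N)[CH:2]=[O:8]`. In that fragment C2-O8 rises to a double bond. C9-C2 drops to a single bond. C9-C7 rises to a double bond. C7 keeps its double bond to the methylene end, so it ends up with two double bonds. At the saddle point the reacting atoms form a ring of six atoms: H8, O8, C2, C9, C7 and C6.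

That settles the bonds. Now the energies. The saddle point and the minima on both sides were optimised at B3LYP-D3(BJ)/def2-SVP in the gas phase. Every other level here is a single point on those geometries. How high is the barrier at the geometry's own level? How far does the number differ at the other levels? What happens to the reaction energy? I keep each number tied to its level.

I need the convention now. Unless something else is named, an energy here is an electronic energy at B3LYP-D3(BJ)/def2-SVP in the gas phase, and a barrier is counted from the minimum at the reactant end of the path. For the geometry's own level, the calculation gives a 66.0 kcal/mol barrier in electronic energy above the minimum at the reactant end of the path at B3LYP-D3(BJ)/def2-SVP in the gas phase. For the whole step I note a reaction energy of 17.7 kcal/mol in electronic energy between the minima at the two ends of the path at B3LYP-D3(BJ)/def2-SVP in the gas phase.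

Next on the same geometries comes B3LYP/def2-SVP. The calculation yields a 66.0 kcal/mol barrier in electronic energy above the minimum at the reactant end of the path at B3LYP/def2-SVP//B3LYP-D3(BJ)/def2-SVP in the gas phase. For the whole step it yields a reaction energy of 15.6 kcal/mol in electronic energy between the minima at the two ends of the path at B3LYP/def2-SVP//B3LYP-D3(BJ)/def2-SVP in the gas phase. What does the dispersion term do to the barrier? At B3LYP-D3(BJ)/def2-SVP, in electronic energy, the D3(BJ) dispersion term moves the barrier, counted from the minimum at the reactant end of the path, by 0.0 kcal/mol, which counts as about the same.

Now I turn to M06-2X/def2-TZVP, again on the same geometries. Here the calculation returns a 72.3 kcal/mol barrier in electronic energy above the minimum at the reactant end of the path at M06-2X/def2-TZVP//B3LYP-D3(BJ)/def2-SVP in the gas phase. For the whole step I write down a reaction energy of 20.6 kcal/mol in electronic energy between the minima at the two ends of the path at M06-2X/def2-TZVP//B3LYP-D3(BJ)/def2-SVP in the gas phase. How large is the shift against the geometry's own level? Going from B3LYP-D3(BJ)/def2-SVP to M06-2X/def2-TZVP//B3LYP-D3(BJ)/def2-SVP, in electronic energy in the gas phase, raises the barrier, counted from the minimum at the reactant end of the path, by 6.3 kcal/mol.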